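`O=C1CC[N+:8](=[CH2:5])[N-:9]1.C1CC1[N:7]=[CH2:6]`

Two bonds have to be made in this step, C5-N7 and N9-C6, and the reaction as drawn is `O=C1CC[N+:8](=[CH2:5])[N-:9]1.C1CC1[N:7]=[CH2:6]>>O=C1CC[N:8]2[CH2:5][N:7](C3CC3)[CH2:6][N:9]12`. C5-N8 drops to a single bond, N7-C6 likewise. Both pairs of atoms stay bonded.

The dipole `[CH2:5]=[N+:8]1CCC(=O)[N-:9]1` is a five-membered ring holding two nitrogens side by side, a carbonyl carbon and two methylene groups. N8 carries the formal positive charge and holds C5, an outer methylene end, by a double bond. N9 carries the formal negative charge and is bonded to the carbonyl carbon as well as to N8. Its partner `[CH2:6]=[N:7]C1CC1` is an imine: C6 is a methylene end double-bonded to N7, and N7 carries the cyclopropyl group. So each new bond joins a methylene carbon of one molecule to a nitrogen of the other: C5 goes to N7, and C6 goes to N9. The atoms N8, C5, N7, C6 and N9 end up linked in a new ring. The product `O=C1CCN2CN(C3CC3)CN12` is two five-membered rings that share a nitrogen-nitrogen bond, with the carbonyl and the cyclopropyl group each in place.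

As drawn, from left to right, this step is a 1,3-dipolar cycloaddition of an azomethine imine to an imine.

Bonds are the thing to follow here, and two conventions come with them. The bond orders are of Wiberg's kind, in the IAO basis and the charges are IAO charges. Unless something else is named, an energy here is an electronic energy at B3LYP-D3(BJ)/def2-SVP in the gas phase, and a barrier is counted from the complex of the two partners. The path runs in one stage.

The atoms to watch on the climb are C5 and N7, and N9 and C6. 26% into the stretch of the path in which the bonds change, the electronic energy at B3LYP-D3(BJ)/def2-SVP in the gas phase stands at 7.1 kcal/mol above the complex of the two partners; C5-N7 is 2.26 Å long (bond order 0.19), N9-C6 is 2.36 Å long (0.16).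

Where does the transition state lie? In the calculation, the transition state lies at 45% of the stretch of the path in which the bonds change. How high does it stand? The climb to it comes out as a barrier in electronic energy above the complex of the two partners at B3LYP-D3(BJ)/def2-SVP in the gas phase that comes to 10.3 kcal/mol. Right beside it stands a barrier in electronic energy above the complex of the two partners at ωB97M-V/def2-TZVP//B3LYP-D3(BJ)/def2-SVP in the gas phase that comes to 12.4 kcal/mol. How far have the bond changes come at that point? Judged by how far the bond changes have come at the transition state, 36% on average (under 40% early, over 60% late), the transition state is early; the per cent of the stretch says where it lies on the way, which is another measure. The optimised transition state is endo: the cyclopropyl group on N7 points to the side of N8, the dipole's middle atom.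

Now C5-N7 and N9-C6 once more. 99% into the stretch of the path in which the bonds change, the electronic energy at B3LYP-D3(BJ)/def2-SVP in the gas phase stands at 16.6 kcal/mol below the complex of the two partners; C5-N7 is 1.47 Å long (bond order 0.97), N9-C6 is 1.58 Å long (0.87). The point at 99% of that stretch is not the path's end: its energy stands 8.3 kcal/mol above the minimum at the product end of the path. The calculation gives a reaction energy in electronic energy between the minima at the two ends of the path at B3LYP-D3(BJ)/def2-SVP in the gas phase that comes to -24.9 kcal/mol.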